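The bonds to make in `CC[CH:4]=[N+:6]=[N-:2].CN(C)[C:1]#[N:9]>>CC[C@@H:4]1[N:6]=[N:2][N:9]=[C:1]1N(C)C` are C4-C1 and N2-N9, and none breaks outright as drawn. The step drawn here, read from left to right, is a 1,3-dipolar cycloaddition of a diazo compound to a cyano group. Diazopropane, `CC[CH:4]=[N+:6]=[N-:2]`, has an ethyl group and one hydrogen on C4, and C4 is double-bonded to N6. N6 bears the formal positive charge and is double-bonded to the end nitrogen N2, which bears the formal negative charge. Dimethylcyanamide, `CN(C)[C:1]#[N:9]`, has its cyano carbon C1 triple-bonded to N9, and C1 also bears the dimethylamino group. The two ends of the diazo unit meet the two atoms of the cyano group: C4 bonds to C1, and N2 bonds to N9. C4-N6 drops to a single bond. C1-N9, a triple bond in the reactant, is a double bond in the product. New in the product `CC[C@@H:4]1[N:6]=[N:2][N:9]=[C:1]1N(C)C` is a five-membered ring of three nitrogens and two carbons, with no formal charge left on any atom. C4 now bears four different substituents and is drawn with a defined configuration. Electronic energies in the gas phase, barriers from the separated molecules; both levels on geometries from B3LYP-D3(BJ)/def2-SVP. The barrier of this step: 22.9 kcal/mol at B3LYP/def2-SVP; 16.0 kcal/mol at B3LYP-D3(BJ)/def2-SVP; the move, -6.9 kcal/mol. Computed alike, 57 steps of its class show a median move of -6.8 kcal/mol; the middle eight tenths reach from -8.7 kcal/mol to -5.2 kcal/mol: this step lies inside that span. What carries over to a next step computed alike is the barrier at B3LYP/def2-SVP plus the class's median, with an allowance of 1.9 kcal/mol, as an estimate of the barrier at B3LYP-D3(BJ)/def2-SVP: the sum lay that near in eight of ten or more of the steps counted. By themselves this step's two barriers differ by 6.9 kcal/mol; counting the median in, the sum is 16.1 kcal/mol, the distance 0.1 kcal/mol: within the allowance. This step is not among the 57 steps counted.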